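I start from the drawing: `CO[C:1]([CH:5]=[CH2:8])=[CH2:6].C1CC[C:9](=[S:2])C1>>CO[C:1]1=[CH:5][CH2:8][S:2][C:9]2(CCCC2)[CH2:6]1`. C6-C9 has to form. C8-S2 has to form. No bond breaks. C6-C1 drops to a single bond. C5-C8 drops to a single bond. C9-S2 drops to a single bond. C1-C5 rises to a double bond.

The step drawn here, read from left to right, is a hetero-Diels-Alder reaction of a diene with a thiocarbonyl compound. Partner A is `[CH2:8]=[CH:5][C:1](=[CH2:6])OC`, which bears C1, C5, C6 and C8, and partner B is `[S:2]=[C:9]1CCCC1`, which bears S2 and C9.

Now the neighbours of the reacting atoms. Partner A carries the methoxy group on C1. C6 and C8 are its two methylene ends. C5 carries one hydrogen. In partner B, C9 bears S2 and two ring carbons. The product has a new six-membered ring. C9 stays in its old ring, so it ends up shared by both rings.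

I go to the saddle point and take the two forming bonds. How long are they there? The optimised structure has lengths of 2.29 Å for C6-C9 and 2.65 Å for C8-S2 at the transition state. I want the end point beside that. The path closes with a C6-C9 distance of 1.54 Å at the product end of the path and a C8-S2 distance of 1.85 Å.

How far have they come in bonding terms? Bond orders are Wiberg bond orders in the IAO basis and charges are IAO charges, at B3LYP-D3(BJ)/def2-SVP. At the saddle point I read C6-C9 with a bond order of 0.34 at the transition state and C8-S2 with a bond order of 0.26. C6-C9 stands at 35% of its change in bond order, and C8-S2 stands at 27% of its change in bond order. What about the bonds that lose order? I find C9-S2 with a bond order of 1.51 and C5-C8 with a bond order of 1.64.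

So where does the saddle point lie between the two ends? The two forming bonds have made 31% of their change in bond order on average, and the transition state is early. Does the path split into separate events? Along the path the bonds change in one stage.

What is the motion across the saddle point? The calculation finds a single imaginary frequency of 360i cm-1. C6-C9 makes up 84% of the stretching of the two forming bonds in the imaginary mode, and C8-S2 makes up 16% of the stretching of the two forming bonds in the imaginary mode.

Which partner gives electrons? Partner A has given up 0.15 e of charge at the transition state, and partner B has taken up 0.15 e of charge at the transition state.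

I need energies now. Unless something else is named, an energy here is an electronic energy at ωB97M-V/def2-TZVP on geometries from B3LYP-D3(BJ)/def2-SVP in the gas phase and a barrier is counted from the separated molecules. How high is the barrier? For this step I get a 17.4 kcal/mol barrier at ωB97M-V/def2-TZVP//B3LYP-D3(BJ)/def2-SVP in the gas phase, in electronic energy, above the separated molecules. I check that against the other methods. On the geometries optimised at B3LYP-D3(BJ)/def2-SVP, the saddle point's and those of the minima on both sides, the barrier in electronic energy above the separated molecules in the gas phase comes to 10.4 kcal/mol at B3LYP-D3(BJ)/def2-SVP, 15.9 kcal/mol at M06-2X/6-311+G(d,p), 17.3 kcal/mol at M06-2X/def2-TZVP, 17.6 kcal/mol at ωB97X-D/6-311+G(d,p) and 17.4 kcal/mol at ωB97M-V/def2-TZVP.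

What does it cost to bend each partner into shape, and what comes back from their contact? The 17.2 kcal/mol of electronic energy to distort partner A, the 9.7 kcal/mol of electronic energy to distort partner B and the electronic interaction energy of -16.5 kcal/mol between them add up to the barrier of 10.4 kcal/mol in electronic energy above the separated molecules at B3LYP-D3(BJ)/def2-SVP in the gas phase.

Where does the step end? It ends with a reaction energy of -39.3 kcal/mol at ωB97M-V/def2-TZVP//B3LYP-D3(BJ)/def2-SVP in the gas phase, in electronic energy, between the separate, relaxed molecules of the two sides.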